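On seeing `CC(C)(C)O[C@@H:4]([CH:9]=[CH2:3])[O:6][C:8]#[N:1]`, the forecaster thought of a sigmatropic shift through a ring. The cyanate arm O6, C8, N1 would face the allyl arm C4, C9, C3. The given product is `CC(C)(C)O/[CH:4]=[CH:9]\[CH2:3][N:1]=[C:8]=[O:6]`.

What do the drawn structures require? O6-C4 breaks and N1-C3 forms. The double bond drawn at C9-C3 drops to a single bond, while C4-C9 rises to a double bond. The triple bond N1-C8 drops to a double bond, and C8-O6 rises to a double bond. C4 carries the tert-butoxy group as well as the cyanate oxygen. The reacting atoms make a ring of six.

How high a barrier did the forecaster have in mind? The forecaster reasoned that such shifts should be easy, since the isocyanate was thought to be much more stable than the cyanate. It reasoned that the linear cyanate arm would take its place in the ring without trouble. The forecaster argued that the ether oxygen on C4 should stabilise positive character arising there as O6-C4 stretches. The barrier was therefore expected to lie below that of the unsubstituted parent.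

What geometry went with this? The forecaster pictured a somewhat dissociative saddle point, in which the cleavage would run ahead of the bond making. The new bond was expected to be long still, and the old one was expected to be stretched beyond a normal single bond.

Where on the path would the saddle point lie? The forecaster judged that the energy release should pull the geometry toward the reactant side, while the donor on C4 would push the dissociation onward. Weighing the two, the forecaster concluded that the transition state would be central.

Now the calculation, beginning with the bond that goes. The optimised reactant has an O6-C4 distance of 1.51 Å at the reactant end of the path, and the saddle point has an O6-C4 distance of 2.15 Å at the transition state. The forecast of 2.05 Å for O6-C4 was 0.10 Å too short, which counts as a hit.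

The bond that comes is next. At the saddle point the calculation finds an N1-C3 distance of 2.66 Å, against an N1-C3 distance of 1.45 Å at the product end of the path. On this distance, the blind forecast of 2.35 Å for N1-C3 at the transition state was 0.31 Å too short.

What moves in the imaginary mode? The saddle point has a single imaginary frequency of 157i cm-1, and N1-C3 makes up 55% of the stretching of the two forming and breaking bonds in the imaginary mode.

How far have the two bonds come? A word on terms: by bond order is meant the Wiberg bond order in the IAO basis, by charge the IAO charge, at B3LYP-D3(BJ)/def2-SVP. The optimised saddle point shows a bond order of 0.23 for O6-C4 at the transition state and a bond order of 0.11 for N1-C3. In terms of progress, O6-C4 has covered 70% of the way to its product bond order, while N1-C3 has covered 11% of the way to its product bond order. For the pair, the two forming and breaking bonds have made 40% of their change in bond order on average. The blind forecast that the transition state would be central holds: this is a central transition state.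

What of the other four bonds of the ring? In the allyl arm there is a bond order of 1.23 for C4-C9 at the transition state and a bond order of 1.69 for C9-C3. In the cyanate arm there is a bond order of 1.48 for C8-O6 and a bond order of 2.44 for N1-C8.

Where does the charge sit? O6 carries a charge of -0.33 e on O6 at the reactant end of the path and a charge of -0.47 e on O6 at the transition state. N1 carries a charge of -0.32 e on N1 at the reactant end of the path and a charge of -0.44 e on N1 at the transition state.

The energies remain, and they need a convention: energies are given in electronic energy at ωB97M-V/def2-TZVP//B3LYP-D3(BJ)/def2-SVP in the gas phase, unless something else is named, and a barrier is counted from the minimum at the reactant end of the path. Between the two minima the computed path has a reaction energy of -24.3 kcal/mol in electronic energy between the minima at the two ends of the path at ωB97M-V/def2-TZVP//B3LYP-D3(BJ)/def2-SVP in the gas phase.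

What does a surrounding medium do to the climb? In the calculation, going from the gas phase to the SMD (solvation model based on density) continuum model of toluene at B3LYP-D3(BJ)/def2-SVP, in electronic energy, lowers the barrier, counted from the reactant at its lowest located minimum, by 2.4 kcal/mol. For the other medium, going from the gas phase to the SMD (solvation model based on density) continuum model of acetonitrile at B3LYP-D3(BJ)/def2-SVP, in electronic energy, lowers the barrier, counted from the reactant at its lowest located minimum, by 4.6 kcal/mol.

How high, finally, is the climb itself? The functional of the geometry yields a barrier in electronic energy above the minimum at the reactant end of the path at B3LYP-D3(BJ)/def2-SVP in the gas phase that comes to 8.0 kcal/mol. Another functional has a barrier in electronic energy above the minimum at the reactant end of the path at M06-2X/6-311+G(d,p)//B3LYP-D3(BJ)/def2-SVP in the gas phase that comes to 14.3 kcal/mol. The reference treatment arrives at a barrier in electronic energy above the minimum at the reactant end of the path at ωB97M-V/def2-TZVP//B3LYP-D3(BJ)/def2-SVP in the gas phase that comes to 12.7 kcal/mol. The blind forecast of 19.0 kcal/mol for the barrier in electronic energy above the minimum at the reactant end of the path at ωB97M-V/def2-TZVP//B3LYP-D3(BJ)/def2-SVP in the gas phase was 6.3 kcal/mol too high.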